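Every bond and every ring stays the same on both sides of this step, and only the mutual orientation of two rings changes. The molecule is `[n:8]1cc(-c2nnc(-c3cc(c(cc3)Cl)Cl)o2)[c:3]([n:6]1-[c:5]1[cH:9]c(cc[c:1]1[O:4]C)Cl)[CH3:7]`. The origin of the geometries and energies is OrbMol v2 (a neural network potential). A six-membered benzene ring, with a chlorine atom on the carbon beside C9, is joined through N6-C5 to a five-membered ring that holds N6 and N8 as adjacent nitrogen atoms. That five-membered ring carries a second five-membered ring with two nitrogen atoms and one oxygen atom, and this in turn carries a phenyl ring with two chlorine atoms on neighbouring carbons. These outer rings ride along with the turning ring, and their own bonds take no part in the step. The moving part is N6-C5, with C1 and C9 as ring neighbours at one end and C3 and N8 at the other. The motion is a biaryl-type turn through the plane. Next to the axis, N8 is bare, C3 bears a methyl group, C9 bears a hydrogen and C1 bears a methoxy group. The labels H7 and O4 mark one hydrogen of the group on C3 and the oxygen joined to C1.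

The drawing leaves several questions open. Which atoms pair off when both rings pass through one plane? What angle do the ring planes make at each of the three points? Which contacts tighten along each edge? Do the axis bond and the angle at C5 change on the way? What does the passage cost in energy, and does either end lie lower?

In the flat form C3 lines up with C9, and N8 with C1. At the saddle point the angle between the two ring planes comes to 0°; it is about 60° in the first minimum and about 60° in the second minimum. At the transition state the dihedral angle C3-N6-C5-C1 comes to 180°. On the edge where C3 faces C9, the closest contact at the saddle point is H7···H9 at 1.99 Å. Where N8 passes C1, N8···O4 closes to 2.54 Å at the transition state. The potential approximates ωB97M-V/def2-TZVPD. N6-C5 is 1.42 Å in the first minimum, 1.43 Å at the saddle and 1.42 Å in the second minimum. The angle N6-C5-C1 is 120° in the first minimum, 123° at the transition state and 120° in the second minimum. Barriers start from the first minimum, as gas-phase electronic energy. The path crosses a saddle point 13.1 kcal/mol above the start. A single starting conformer underlies the barrier. The end minus the start is 0.0 kcal/mol, too little to call one the lower. The passage with C3 facing C1 was not computed.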